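The first thought on seeing `O=[c:6]1[o:4][c:1](C(F)F)[n:8][s:3]1>>O=[C:6]=[O:4].FC(F)[C:1]#[N+:8][S-:3]` is of a five-membered ring that opens at two places and falls into two molecules. The step drawn here, read from left to right, is a loss of carbon dioxide from a 1,3,4-oxathiazol-2-one to a nitrile sulfide. Going round the ring as drawn, C6 is joined to O4, O4 to C1, C1 to N8, N8 to S3, and S3 back to C6. The ring thus holds two carbons, one oxygen, one nitrogen and one sulfur. C6 also carries the exocyclic carbonyl oxygen, and C1 carries the difluoromethyl group. Two bonds break, C1-O4 and S3-C6. C6 departs with O4 and the carbonyl oxygen as `O=[C:6]=[O:4]`, while C1, N8 and S3 stay joined in `FC(F)[C:1]#[N+:8][S-:3]`, with the difluoromethyl group still on C1. The bonds C1-N8 and C6-O4 remain, each inside one product.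

From the structures alone, one would expect the two breaking bonds to stretch by unequal amounts. The forecaster reasoned that the sulfur-carbon bond should go further, since it would be longer, weaker and polarizable. The forecaster thought that the carbon-oxygen bond should lengthen less, because C1 should gain triple-bond character toward N8 only as the ring opens. The forecaster argued that a ring of this kind should need heating. It reasoned that this need for heating should fix the height of the barrier. The difluoromethyl group was thought to raise that barrier a little by inductive withdrawal, and the forecaster judged its effect to be minor. The forecaster pictured the new triple bond as only partly formed at the saddle point. It concluded that both breaking bonds should be substantially but not fully broken there. The transition state should therefore be central.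

The calculation now speaks to these points in turn, starting with the bond lengths. The optimised reactant has a C1-O4 distance of 1.35 Å at the reactant end of the path, and the saddle point has a C1-O4 distance of 1.98 Å at the transition state. The forecast of 1.95 Å for C1-O4 is 0.03 Å shorter than the calculated value and counts as a hit. The same reactant holds an S3-C6 distance of 1.80 Å at the reactant end of the path, and the saddle point holds an S3-C6 distance of 2.30 Å at the transition state. The forecast of 2.40 Å for S3-C6 is 0.10 Å longer than the calculated value and counts as a hit.

How far have the bonds come at that point? By bond order is meant the Wiberg bond order in the IAO basis, by charge the IAO charge, at B3LYP-D3(BJ)/def2-SVP. The path runs in one stage. The saddle point carries C1-O4 with a bond order of 0.30 at the transition state and S3-C6 with a bond order of 0.46. In the two bonds that remain, the same point carries C1-N8 with a bond order of 2.27 and C6-O4 with a bond order of 1.56. For the charge on sulfur, the reactant has S3 with a charge of 0.36 e at the reactant end of the path, and the saddle point has S3 with a charge of 0.09 e at the transition state. C1-O4 stands at 72% of its change in bond order, and S3-C6 stands at 56% of its change in bond order. The forecast that the sulfur-carbon bond would go further than the carbon-oxygen bond does not hold, either in stretch or in bond order. The two breaking bonds have made 64% of their change in bond order on average. The blind forecast that the transition state would be central does not hold: the saddle point is late.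

What remains is the height of the path. Energies are given in free energy (low modes after Grimme, 1 atm) at ωB97M-V/def2-TZVP//B3LYP-D3(BJ)/def2-SVP in the gas phase, unless something else is named, and a barrier is counted from the reactant at its lowest located minimum. The step as a whole comes with a reaction energy of 11.0 kcal/mol in free energy (low modes after Grimme, 1 atm) between the separate, relaxed molecules of the two sides at ωB97M-V/def2-TZVP//B3LYP-D3(BJ)/def2-SVP in the gas phase. For the climb to the saddle point, on the geometries optimised at B3LYP-D3(BJ)/def2-SVP, the saddle point's and those of the minima on both sides, the barrier in free energy (low modes after Grimme, 1 atm) above the reactant at its lowest located minimum in the gas phase comes to 35.6 kcal/mol at B3LYP-D3(BJ)/def2-SVP, 36.3 kcal/mol at B3LYP-D3(BJ)/def2-TZVP, 42.2 kcal/mol at ωB97X-D/def2-SVP, 43.9 kcal/mol at ωB97X-D/def2-TZVP and 44.4 kcal/mol at ωB97M-V/def2-TZVP. The blind forecast of 32.0 kcal/mol for the barrier in free energy (low modes after Grimme, 1 atm) above the reactant at its lowest located minimum at ωB97M-V/def2-TZVP//B3LYP-D3(BJ)/def2-SVP in the gas phase lies 12.4 kcal/mol under the calculated value.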